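The ring of atoms in which the bonds change, in `NO[C:1]([CH:3]=O)=[CH2:5]>>NO[CH:1]1[C:3](=O)[CH2:5]1`, has four members at the saddle point: C3, H3, C1 and C5. The class of this step gathers steps that start from one molecule, drawn from a public data set and recomputed at one level, in each of which, as here, a carbon-carbon bond forms, a carbon-hydrogen bond forms, a carbon-hydrogen bond breaks and a carbon-carbon double bond becomes a single bond. The sorting looks at the changing bonds and at which of them share an atom, at nothing beyond in the molecule; the members hold up to 9 non-hydrogen atoms. The reactant is a three-carbon aldehyde with a terminal double bond. C1 carries the aminooxy group through that group's oxygen, which is bonded in turn to a nitrogen bearing two hydrogens. C1 is also joined by a single bond to the aldehyde carbon C3 and by a double bond to the methylene carbon C5. C3 bears the carbonyl oxygen and the aldehyde hydrogen H3. In this step, C3-H3 breaks and C1-H3 forms, which passes the hydrogen from the aldehyde carbon to its neighbour. C1-C5 drops to a single bond. C3-C5 forms, a new bond between the aldehyde carbon and the methylene carbon. The product holds a three-membered carbon ring of C1, C3 and C5 with a ketone at C3: C1 now bears the former H3 beside the aminooxy group, and C5 is a ring methylene. Both barriers count from the minimum at the reactant end of the path, at B3LYP-D3(BJ)/def2-SVP in the gas phase, with geometries and harmonic frequencies of that level; in this class one molecule passes through the saddle point. A barrier with zero-point energy is the electronic barrier plus the change in the energy that vibrations retain at absolute zero. This step's barrier: 84.6 kcal/mol in electronic energy, 81.5 kcal/mol with zero-point energy; the correction is -3.1 kcal/mol. In the 53 steps counted for this class the median correction is -3.5 kcal/mol, four in five from -4.1 kcal/mol to -2.7 kcal/mol; this step's correction lies inside that range. On a further step of the class take 3.5 kcal/mol off the electronic barrier and keep a margin of 0.8 kcal/mol: that held in at least four of five counted steps. Here: 84.6 kcal/mol less 3.5 kcal/mol leaves 81.1 kcal/mol, against 81.5 kcal/mol computed: 0.4 kcal/mol apart, inside the margin.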